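`CC(C)[N:1]=[N+:2]=[N-:3].COC(=O)C[C:7]#[CH:9]>>COC(=O)C[c:7]1[n:3][n:2][n:1](C(C)C)[cH:9]1`

`N#CC[N:1]=[N+:2]=[N-:3].COC(=O)C[C:7]#[CH:9]>>COC(=O)C[c:7]1[n:3][n:2][n:1](CC#N)[cH:9]1`

Read from left to right, both reactions drawn here are of one class: each is a 1,3-dipolar cycloaddition of an azide to an alkyne.

One change separates the two drawings: the group on N1, an isopropyl group in the isopropyl member and a cyanomethyl group in the cyanomethyl member. N1 is itself a reacting atom and gains a bond, so the change sits directly on the reacting atoms. In the isopropyl group, N1 is bonded to a carbon carrying two methyl groups. In the cyanomethyl group, N1 is bonded to a methylene carbon, and the cyano group hangs on that carbon.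

Each azide is a chain of three nitrogens, drawn with a positive formal charge on N2 and a negative one on N3. Both members share the same alkyne: a terminal one, with a hydrogen on C9 and, on C7, a methylene carbon leading to a methyl ester.

Two new bonds to note: N1-C9 forms, and N3-C7 forms. Neither drawing has a bond that breaks. C9-C7 starts as a triple bond and ends as a ring bond.

Each product is a triazole, a five-membered ring of N1, N2, N3, C7 and C9. Its N1 keeps the varied group, C9 keeps its hydrogen, and C7 keeps the ester arm.

The level and the medium stay the same throughout: B3LYP-D3(BJ)/def2-SVP, in the gas phase; the geometries come from B3LYP-D3(BJ)/def2-SVP for both kinds of energy, the harmonic frequencies from the same level; at 1.0 kcal/mol or less a gap counts as too close to call; a barrier means, for both members, the height above the separated molecules; the free energies are for 298.15 K, each molecule taken as an ideal gas at 1 atm; the free energy, unlike the electronic energy, counts that two separate molecules give up free motion to reach one saddle point.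

The isopropyl member comes to a barrier of 14.0 kcal/mol in electronic energy, the cyanomethyl member to one of 13.4 kcal/mol: 0.6 kcal/mol apart, and so too close to call.

The isopropyl member's barrier stands at 26.3 kcal/mol and the cyanomethyl member's at 25.2 kcal/mol in free energy, a gap of 1.1 kcal/mol with the cyanomethyl member as the lower.

The barriers move by +12.3 kcal/mol for the isopropyl member and by +11.8 kcal/mol for the cyanomethyl member between electronic energy and free energy: the gap (the cyanomethyl member's barrier less the isopropyl member's) goes from -0.6 kcal/mol to -1.1 kcal/mol and so moves by 0.5 kcal/mol.

Among 420 counted pairs that 327 reactions of the class form, by size, the median move is 12.5 kcal/mol for a barrier and 0.5 kcal/mol for a gap, and eight gaps of ten move by 1.0 kcal/mol or less; of the 226 pairs whose gap is called in electronic energy, the order in free energy is the same in 165, the reverse in 3 and too close to call in 58; this pair is one of those counted.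

As for a further pair of this class, the gap in free energy is estimated as the gap in electronic energy, plus or minus 1.0 kcal/mol in eight cases of ten; a single barrier is another matter: its median move, 12.5 kcal/mol, is at least twice the gap's, 0.5 kcal/mol; these numbers are on the change of the kind of energy alone, not on how true the harmonic treatment is.

This pair's own move of the gap, 0.5 kcal/mol, lies within the 1.0 kcal/mol that covers eight cases of ten; in electronic energy the two are too close to call; in free energy the cyanomethyl member has the lower barrier.

How often such an estimate holds was counted on some computed cases of the class; for further cases it may hold less often.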